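The bonds to make and break come straight from the drawing, `c1n[c:8](C2CCC2)[n:4][n:7][cH:2]1.CCO[C:9]#[CH:6]>>CCO[c:9]1[cH:2]cn[c:8](C2CCC2)[cH:6]1.[N:4]#[N:7]`: two new carbon-carbon bonds, C2-C9 and C8-C6, form, while C2-N7 and N4-C8 break. N4 and N7 leave the ring as dinitrogen. C8 carries the cyclobutyl group, C9 carries the ethoxy group, and C6 and C2 each carry a hydrogen. The starting ring has six atoms, three of them nitrogen, and the product ring has six atoms, one of them nitrogen. As drawn, from left to right, this step is a Diels-Alder reaction of a triazine or pyridazine with an alkyne in which dinitrogen leaves in the same kinetic step. From the saddle point the path followed at this level leads down to the aromatic ring and dinitrogen and passes the bicyclic adduct's geometry without stopping at a minimum.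

The saddle point and the minima on both sides were optimised at B3LYP-D3(BJ)/def2-SVP in gas phase, and every other level here is a single point on those geometries. When I read a barrier in a paper, I want the level named beside it. So two plain questions stand open. How high is the saddle point for this ring swap? And how much of that figure hangs on the level chosen? For the numbers, the level is B3LYP-D3(BJ)/def2-SVP in the gas phase, the energies are given in electronic energy and a barrier is counted from the separated molecules, unless something else is named.

Start with PBE0-D3(BJ)/def2-SVP. From B3LYP-D3(BJ)/def2-SVP to PBE0-D3(BJ)/def2-SVP//B3LYP-D3(BJ)/def2-SVP the barrier, counted from the separated molecules, falls by 2.9 kcal/mol; both barriers are in electronic energy in the gas phase. Next comes B3LYP/6-31G(d). From B3LYP-D3(BJ)/def2-SVP to B3LYP/6-31G(d)//B3LYP-D3(BJ)/def2-SVP the barrier, counted from the separated molecules, rises by 7.6 kcal/mol; both barriers are in electronic energy in the gas phase.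

Now the barriers themselves, in the same order, beginning from the level of the optimisation. For the saddle point of this step the calculation gives a barrier of 18.7 kcal/mol above the separated molecules, in electronic energy at B3LYP-D3(BJ)/def2-SVP in the gas phase. The next computed figure is a barrier of 15.8 kcal/mol above the separated molecules, in electronic energy at PBE0-D3(BJ)/def2-SVP//B3LYP-D3(BJ)/def2-SVP in the gas phase. The series closes with a barrier of 26.3 kcal/mol above the separated molecules, in electronic energy at B3LYP/6-31G(d)//B3LYP-D3(BJ)/def2-SVP in the gas phase.

What about the two ends of the path, the triazine and the alkyne on one side, the product ring and dinitrogen on the other? Here the starting entry is a -107.3 kcal/mol reaction energy between the separate, relaxed molecules of the two sides, in electronic energy at B3LYP-D3(BJ)/def2-SVP in the gas phase. Beside it stands a -108.8 kcal/mol reaction energy between the separate, relaxed molecules of the two sides, in electronic energy at PBE0-D3(BJ)/def2-SVP//B3LYP-D3(BJ)/def2-SVP in the gas phase. The remaining entry is a -104.8 kcal/mol reaction energy between the separate, relaxed molecules of the two sides, in electronic energy at B3LYP/6-31G(d)//B3LYP-D3(BJ)/def2-SVP in the gas phase.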